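`CC1(C)[C@H](Cl)[C@@H:1]2[C:4](=O)[O:8][C@H:5]1[CH:9]=[CH:7]2`

Start with what you can see in the drawing. C1 carries the carbonyl carbon C4, and the ring carbon next to C1 bears a chlorine. C5 carries the ring oxygen O8, and the ring carbon next to C5 bears two methyl groups. C4 and O8 form a lactone bridge from C1 to C5, and C7 and C9, joined by a double bond, link the same two carbons.

Here is the step: `CC1(C)[C@H](Cl)[C@@H:1]2[C:4](=O)[O:8][C@H:5]1[CH:9]=[CH:7]2>>O=[C:4]=[O:8].CC1(C)[C@H](Cl)[CH:1]=[CH:7][CH:9]=[CH:5]1`. The step drawn here, read from left to right, is a retro-Diels-Alder loss of carbon dioxide from the bicyclic adduct of a 2-pyrone and an alkene.

Which bonds change? C1-C4 and C5-O8 break. C7-C9 drops to a single bond, C1-C7 and C9-C5 rise to a double bond, and O8-C4 rises to a double bond in the carbon dioxide that leaves. The six-membered carbon ring stays on as a diene.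

What would you predict from that alone? One would expect a single transition state with both breaking bonds stretched at once, so the path should run in one stage with unequal progress in the two bonds. The forecaster reasoned that C5-O8 would be further along. It reasoned that the lactone oxygen could carry partial negative charge as C5 took on allylic character through C9 and C7. The forecaster thought that the chlorine on the carbon next to C1 would disfavour positive character at C1. The forecaster expected a transition state roughly midway, with both bonds elongated. It reasoned that the barrier would come from two sigma bonds having to be largely broken before the new pi system paid back.

Now to the calculation, and to its terms: what follows is electronic energy at B3LYP-D3(BJ)/def2-SVP in the gas phase, with each barrier counted from the minimum at the reactant end of the path, wherever nothing else is named. The bond orders are of Wiberg's kind, in the IAO basis.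

Does the path run in one stage or in several? The blind forecast that the path would run in one stage holds: the path runs in one stage. Where does the transition state lie? 52% of the stretch of the path in which the bonds change lies before the transition state. Now take C1-C4 and C5-O8: once 51% of the stretch of the path in which the bonds change lies behind, the electronic energy at B3LYP-D3(BJ)/def2-SVP in the gas phase has come to 32.4 kcal/mol above the minimum at the reactant end of the path; C1-C4 measures 1.79 Å (bond order 0.59), C5-O8 measures 2.17 Å (0.29).

Do these two bonds change together or one after the other? The blind forecast that C5-O8 would change before C1-C4 along the path holds: along the path C1-C4 lags behind C5-O8. C5-O8 has made half of its change by 39% of the stretch of the path in which the bonds change; C1-C4 has made half of its change by 58% of that stretch. And how far have they come at the transition state? The blind forecast that the transition state would be central holds: at the transition state the two breaking bonds stand, on average, at 54% of their change in bond order; under 40% counts as early and over 60% as late, so it is central; the per cent of the stretch measures something else, the place on the way.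

How high is the climb? The calculation returns a barrier of 39.7 kcal/mol in electronic energy above the minimum at the reactant end of the path at ωB97M-V/def2-TZVP//B3LYP-D3(BJ)/def2-SVP in the gas phase. For the path itself the climb comes out as a barrier of 32.6 kcal/mol in electronic energy above the minimum at the reactant end of the path at B3LYP-D3(BJ)/def2-SVP in the gas phase. The blind forecast of 31.0 kcal/mol for the barrier in electronic energy above the minimum at the reactant end of the path at B3LYP-D3(BJ)/def2-SVP in the gas phase turned out 1.6 kcal/mol too low, which counts as a hit.

Return now to C1-C4 and C5-O8: once 96% of the stretch of the path in which the bonds change lies behind, the electronic energy at B3LYP-D3(BJ)/def2-SVP in the gas phase has come to 13.1 kcal/mol above the minimum at the reactant end of the path; C1-C4 measures 2.37 Å (bond order 0.08), C5-O8 measures 2.45 Å (0.03). The point at 96% of that stretch is not the path's end: its energy stands 25.7 kcal/mol above the minimum at the product end of the path. For the whole step the calculation finds a -12.6 kcal/mol reaction energy in electronic energy between the minima at the two ends of the path at B3LYP-D3(BJ)/def2-SVP in the gas phase.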